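Start with the groups around the reacting atoms in the drawing: `CC[B:2](CC)[CH2:7][C:5](C(F)F)=[O:3]>>CC[B:2](CC)[O:3][C:5](C(F)F)=[CH2:7]`. The step drawn here, read from left to right, is a 1,3-shift of boron from carbon to oxygen in an alpha-boryl ketone. The reactant is a neutral ketone with no formal charge on any atom. One side of its carbonyl carbon C5 holds a difluoromethyl group, a carbon bearing two fluorines and one hydrogen. The other side holds the methylene carbon C7, which bears two hydrogens and is bonded to boron B2. Boron has three carbon neighbours in this molecule: C7 and the two ethyl groups. The carbonyl oxygen O3 is bonded to C5 alone, and it has no bond to boron. Across the step, B2-C7 breaks and B2-O3 forms. C5-O3 drops to a single bond, and C7-C5 rises to a double bond. The product, `[CH2:7]=[C:5]([O:3][B:2](CC)CC)C(F)F`, is a boron enolate: boron now bears O3 in place of C7, O3 links boron to C5, and C7 is a terminal methylene carbon with its two hydrogens. Harmonic frequencies, geometries and energies all come from B3LYP-D3(BJ)/def2-SVP, gas phase; both barriers are heights above the reactant at its lowest located minimum; throughout this class one molecule passes through the saddle point. At absolute zero the vibrations still hold energy, the zero-point energy; its change up to the saddle point corrects the electronic barrier. With zero-point energy the barrier of this step reads 14.6 kcal/mol, in electronic energy 15.1 kcal/mol: they differ by the correction, -0.5 kcal/mol. In the 88 steps counted for this class the median correction is -1.4 kcal/mol, four in five from -2.0 kcal/mol to -0.1 kcal/mol; this step's correction lies inside that range. Take 1.4 kcal/mol off a further step's electronic barrier to estimate its barrier with zero-point energy; of the class's counted steps at least four in five lay within the margin, 1.3 kcal/mol. Checked on this step itself: 13.7 kcal/mol from the rule, 14.6 kcal/mol from the calculation, a distance of 0.9 kcal/mol, inside the margin.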